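On the board we have the whole step: `CC[C@H:1]([CH2:2]C=O)[O:4][C:6](SC)=[S:8]>>CC/[CH:1]=[CH:2]\C=O.CS[C:6](=[O:4])[SH:8]`. The step drawn here, read from left to right, is a Chugaev elimination. The forecaster pictured S8 reaching over to pick up H2 from C2 while C1-O4 would stretch and break. The forecaster pictured all of this inside a ring of six atoms built from C1, C2, H2, S8, C6 and O4.

Let us read the drawing slowly with that picture in mind. C1 carries the ethyl group and O4. O4 is bonded to C6, and C6 bears the thione sulfur S8 and a methylthio group. C2 stands next to C1 and carries H2 and the formyl group. Going across to the right-hand side, H2-S8 forms, H2-C2 and C1-O4 break, C2-C1 rises to a double bond, O4-C6 rises to a double bond, and C6-S8 drops to a single bond.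

Now we follow the forecaster on the cost of all this. The forecaster reasoned that the formyl group on C2 would make H2 more acidic than a plain alkyl hydrogen. It reasoned that the forming alkene would be conjugated with the carbonyl group and that this would lower the barrier. The forecaster argued that a carbon-oxygen bond would still have to break and that a ring of partial bonds would have to be organized. The forecaster judged that these arguments would fix a figure for the free-energy barrier. The forecaster assumed that the transition state would be central. It assumed a definite stretched length for H2-C2 and another for C1-O4.

We turn to the computed path. Before any energy goes on the board, we fix the convention: unless something else is named, barriers are counted from the minimum at the reactant end of the path and given in free energy (low modes after Grimme, 1 atm), in the gas phase, at M06-2X/def2-TZVP//B3LYP-D3(BJ)/def2-SVP. The path has a single stage, and the saddle point carries a single imaginary frequency of 634i cm-1. The step asks for a 32.5 kcal/mol barrier at M06-2X/def2-TZVP//B3LYP-D3(BJ)/def2-SVP in the gas phase, in free energy (low modes after Grimme, 1 atm), above the minimum at the reactant end of the path. The blind forecast of 30.0 kcal/mol for the barrier in free energy (low modes after Grimme, 1 atm) above the minimum at the reactant end of the path at M06-2X/def2-TZVP//B3LYP-D3(BJ)/def2-SVP in the gas phase proved 2.5 kcal/mol too low. For the step as a whole we note a 2.3 kcal/mol reaction energy at M06-2X/def2-TZVP//B3LYP-D3(BJ)/def2-SVP in the gas phase, in free energy (low modes after Grimme, 1 atm), between the minima at the two ends of the path.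

Now we take the ring apart bond by bond, with the hydrogen on C2 as our starting place. We begin with an H2-C2 distance of 1.10 Å at the reactant end of the path and arrive at an H2-C2 distance of 1.29 Å at the transition state. The forecast of 1.40 Å for H2-C2 proved 0.11 Å too long. We move over to the oxygen on C1, where the path starts at a C1-O4 distance of 1.46 Å at the reactant end of the path and reaches a C1-O4 distance of 2.08 Å at the transition state. The forecast of 2.00 Å for C1-O4 proved 0.08 Å too short, which counts as a hit. Toward the sulfur we note an H2-S8 distance of 1.75 Å and an H2-S8 distance of 1.35 Å at the product end of the path.

Lengths alone leave open how far each bond has travelled, and for that we need another measure. By bond order is meant the Wiberg bond order in the IAO basis, by charge the IAO charge, at B3LYP-D3(BJ)/def2-SVP. The saddle point carries an H2-S8 bond order of 0.38 at the transition state, an H2-C2 bond order of 0.51 and a C1-O4 bond order of 0.29. Around the remainder of the ring we find a C2-C1 bond order of 1.26, an O4-C6 bond order of 1.51 and a C6-S8 bond order of 1.29. On the oxygen atom the calculation has a charge of -0.30 e on O4 at the reactant end of the path and then a charge of -0.43 e on O4 at the transition state.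

Next we write the progress of each bond beside its label: H2-S8 stands at 39% of its change in bond order; H2-C2 stands at 46% of its change in bond order; C1-O4 stands at 67% of its change in bond order. Set side by side, the bond order of C1-O4 at the transition state, 0.29, is smaller than that of H2-C2, 0.51. C1-O4 is further along than H2-C2 at the transition state. On average the three forming and breaking bonds stand at 51% of their change in bond order at the transition state, and the three bonds show a synchronicity of 0.84 at the transition state. The blind forecast that the transition state would be central holds: the saddle point is central.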